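The reactant end of the path holds the two partners, each with its bonds as drawn. The step reads `c1ccc([N-:1][N+:9]#[CH:5])cc1.C[C:4](CC(F)(F)F)=[O:2]>>C[C@@:4]1(CC(F)(F)F)[N:1](c2ccccc2)[N:9]=[CH:5][O:2]1`. As drawn, from left to right, this step is a 1,3-dipolar cycloaddition of a nitrile imine to a carbonyl group.

In the nitrile imine, three atoms in a chain carry the reacting ends. C5 is a terminal carbon with one hydrogen, and a triple bond joins it to N9. N9 bears the formal positive charge, while N1 bears the formal negative charge and the phenyl ring. The carbonyl compound offers C4 and O2, joined by a double bond. C4 also holds a methyl group and a methylene group that carries a trifluoromethyl group.

Two bonds must form, and each joins an atom of the nitrile imine to an atom of the carbonyl compound: C5-O2 and N1-C4. The drawn product contains a five-membered ring. Around it run C4, N1, N9, C5 and O2, in that sequence. In this drawing, O2-C4 drops to a single bond, and C5-N9 appears as a double bond in place of the triple bond. C5 keeps its hydrogen, and O2 links C5 to C4. N1 has three bonds, to N9, to the phenyl ring and to C4, and C4 keeps its methyl group and its side chain. The product as drawn carries no formal charges.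

In what follows, energies are given in electronic energy at B3LYP-D3(BJ)/def2-SVP in the gas phase and a barrier is counted from the complex of the two partners, unless something else is named. Bond orders are Wiberg bond orders in the IAO basis. The path runs in one stage. Along it, the pairs of atoms to look at are C5 with O2 and N1 with C4. 1% of the way along the stretch of the path in which the bonds change, the electronic energy at B3LYP-D3(BJ)/def2-SVP in the gas phase lies 4.5 kcal/mol above the complex of the two partners; C5-O2 measures 2.50 Å (bond order 0.05), N1-C4 measures 2.51 Å (0.08).

Where does the transition state lie? The transition state comes at 37% of the stretch of the path in which the bonds change. What do C5-O2 and N1-C4 measure at that place? 37% of the way along the stretch of the path in which the bonds change, the electronic energy at B3LYP-D3(BJ)/def2-SVP in the gas phase lies 10.7 kcal/mol above the complex of the two partners; C5-O2 measures 2.02 Å (bond order 0.28), N1-C4 measures 2.25 Å (0.26). Is this transition state early or late? Early or late is judged here by the bond orders: on average the two forming bonds have come 26% of their way at the transition state (early under 40%, late over 60%), which makes it early; the place on the way, in per cent of the stretch, is a second measure. How high is the barrier? The transition state carries a 10.7 kcal/mol barrier above the complex of the two partners, in electronic energy at B3LYP-D3(BJ)/def2-SVP in the gas phase, next to an 11.9 kcal/mol barrier above the complex of the two partners, in electronic energy at ωB97M-V/def2-TZVP//B3LYP-D3(BJ)/def2-SVP in the gas phase.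

Beyond the transition state, the bonds to look at remain C5-O2 and N1-C4. 96% of the way along the stretch of the path in which the bonds change, the electronic energy at B3LYP-D3(BJ)/def2-SVP in the gas phase lies 30.2 kcal/mol below the complex of the two partners; C5-O2 measures 1.38 Å (bond order 1.01), N1-C4 measures 1.67 Å (0.84). The point at 96% of that stretch is not the path's end: its energy stands 9.5 kcal/mol above the minimum at the product end of the path. The whole path carries a reaction energy of -39.7 kcal/mol between the minima at the two ends of the path, in electronic energy at B3LYP-D3(BJ)/def2-SVP in the gas phase.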